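`CO[C:1](=[CH2:4])[CH2:3][CH2:7][C:2](c1ccccc1)=[CH2:6]`

A: Start with the drawn diene `C=C(CCC(=C)c1ccccc1)OC`. The methoxy group sits on C1 and the phenyl group on C2, and each of these two carbons carries a double bond to a methylene end, C4 on C1 and C6 on C2.

B: And between them?

A: Two methylene carbons, C3 on C1 and C7 on C2, joined to each other by a single bond. That makes a chain of six carbons with a double bond at each end.

B: Which bonds change?

A: The step is `CO[C:1](=[CH2:4])[CH2:3][CH2:7][C:2](c1ccccc1)=[CH2:6]>>CO[C:1]([CH2:4][CH2:6][C:2](c1ccccc1)=[CH2:7])=[CH2:3]`. C4-C6 forms and C3-C7 breaks. C1-C3 and C7-C2 rise to double bonds, and C4-C1 and C2-C6 drop to single bonds. The product as drawn, `C=C(CCC(=C)c1ccccc1)OC`, is the same compound as the reactant.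

B: Then where is the fork, if both paths change the same bonds?

A: In the shape. In each path the reacting atoms form a ring of six atoms at the transition state: one path goes through a boat, the other through a chair.

B: What would one expect from the structures alone?

A: The forecaster reasoned that a chair would keep C1 and C2 apart. It reasoned that a boat would bring C1 and C2 into close contact and would eclipse the bonds around C3-C7 and C4-C6. It expected an antibonding interaction between the two allyl halves in the boat. The forecaster thought that the methoxy and phenyl groups would lower both barriers to a similar degree. It expected a more dissociative transition state, and it reasoned that this would shrink the gap between chair and boat. The forecaster argued that in the boat the phenyl group would be pushed toward the methoxy group at a small added cost. The forecaster expected that the chair path would have the lower barrier, by a margin reduced from that of the unsubstituted parent. Energies are given in electronic energy at ωB97M-V/def2-TZVP//B3LYP-D3(BJ)/def2-SVP in the gas phase, unless something else is named, and a barrier is counted from the reactant at its lowest located minimum. On the order of the two barriers, the blind forecast that the chair path would have the lower barrier holds: the barrier in electronic energy above the reactant at its lowest located minimum at ωB97M-V/def2-TZVP//B3LYP-D3(BJ)/def2-SVP in the gas phase on the chair path, 39.4 kcal/mol, is lower than that on the boat path, 46.4 kcal/mol. The blind forecast of 6.0 kcal/mol for the gap by which the chair path would lie below the other, both barriers taken in electronic energy above the reactant at its lowest located minimum at ωB97M-V/def2-TZVP//B3LYP-D3(BJ)/def2-SVP in the gas phase, came out 1.0 kcal/mol too small, which counts as a hit.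

B: And the standing of the two paths?

A: The chair path is favoured over the boat path, of the paths computed. The barrier in electronic energy above the reactant at its lowest located minimum at ωB97M-V/def2-TZVP//B3LYP-D3(BJ)/def2-SVP in the gas phase of the boat path lies 7.0 kcal/mol above that of the chair path.

B: Do the two sides differ in energy?

A: In the calculation, the reaction energy in electronic energy between the separate, relaxed molecules of the two sides at ωB97M-V/def2-TZVP//B3LYP-D3(BJ)/def2-SVP in the gas phase on the chair path, 0.0 kcal/mol, and that on the boat path, 0.0 kcal/mol, are about the same.

B: Is there a second pair of barriers?

A: Yes, the barrier in electronic energy above the reactant at its lowest located minimum at B3LYP-D3(BJ)/def2-SVP in the gas phase on the boat path, 39.9 kcal/mol, is higher than that on the chair path, 32.6 kcal/mol.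

B: What sets the two transition states apart?

A: By bond order is meant the Wiberg bond order in the IAO basis, by charge the IAO charge, at B3LYP-D3(BJ)/def2-SVP. The transition state is central in both paths.

B: How far have the bonds come?

A: The mean share of their change in bond order that the two forming and breaking bonds have made at the chair transition state, 42%, is smaller than that at the boat transition state, 53%.

B: Do the two bonds keep pace?

A: At the chair transition state, C3-C7 is less advanced than C4-C6, and C3-C7 and C4-C6 are about equally far along at the boat transition state. The synchronicity at the chair transition state, 0.51, is smaller than that at the boat transition state, 0.98. With bond forming ahead of bond breaking, the chair transition state leans associative, against the forecaster's expectation of a more dissociative one.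

B: And the charges on the methylene ends?

A: At C6, the charge on C6 at the chair transition state, -0.23 e, and that at the boat transition state, -0.25 e, are about the same. At C4, the charge on C4 at the boat transition state, -0.32 e, is more negative than that at the chair transition state, -0.28 e.

B: Does the charge on C4 at the transition state go along with the barrier here?

A: In this pair the lower barrier in electronic energy above the reactant at its lowest located minimum at ωB97M-V/def2-TZVP//B3LYP-D3(BJ)/def2-SVP in the gas phase goes with the less negative charge on C4 at the transition state.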